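`C[C:9](=[CH2:2])[O:7][CH2:5]/[CH:6]=[CH:8]/C1CCC1`

Six atoms carry this step, and I trace them round: C2, C9, O7, C5, C6, C8. The starting molecule is `C[C:9](=[CH2:2])[O:7][CH2:5]/[CH:6]=[CH:8]/C1CCC1`. C9 holds a methyl group and a double bond to C2. O7 links C9 to the methylene C5. C5 is joined to C6, and C6 is doubly bonded to C8, which bears the cyclobutyl ring.

Now I read the product, `C[C:9]([CH2:2][C@@H:8](C1CCC1)[CH:6]=[CH2:5])=[O:7]`. C2-C8 forms. O7-C5 breaks. C9-O7 rises to a double bond, and that gives the ketone. C5-C6 rises to a double bond, and that gives the vinyl end. C2-C9 drops to a single bond. C6-C8 drops to a single bond. One bond forms, one bond breaks, four bonds change their order. C8 now has four different neighbours and is a stereocentre.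

At the saddle point the reacting atoms form a ring of six atoms, and its shape is a chair. The geometries come from B3LYP-D3(BJ)/def2-SVP: the saddle point and the minima on both sides of it. The other levels are single points on those structures.

What do I want to know? How high is the barrier at the geometry's own level? What do the other two levels make of the same climb? What does each give for the reaction energy?

I fix the convention before anything else: unless something else is named, an energy here is an electronic energy at B3LYP-D3(BJ)/def2-SVP in the gas phase, and a barrier is counted from the reactant at its lowest located minimum.

I start at home, where the calculation gives a barrier of 26.8 kcal/mol in electronic energy above the reactant at its lowest located minimum at B3LYP-D3(BJ)/def2-SVP in the gas phase. Across the step I find a reaction energy in electronic energy between the separate, relaxed molecules of the two sides at B3LYP-D3(BJ)/def2-SVP in the gas phase that comes to -17.5 kcal/mol.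

Next level. The single points yield a barrier of 29.7 kcal/mol in electronic energy above the reactant at its lowest located minimum at PBE0-D3(BJ)/def2-SVP//B3LYP-D3(BJ)/def2-SVP in the gas phase. As a shift, going from B3LYP-D3(BJ)/def2-SVP to PBE0-D3(BJ)/def2-SVP//B3LYP-D3(BJ)/def2-SVP, in electronic energy in the gas phase, raises the barrier, counted from the reactant at its lowest located minimum, by 3.0 kcal/mol. For the two sides this level has a reaction energy in electronic energy between the separate, relaxed molecules of the two sides at PBE0-D3(BJ)/def2-SVP//B3LYP-D3(BJ)/def2-SVP in the gas phase that comes to -18.4 kcal/mol.

Third level. Here the result is a barrier of 33.1 kcal/mol in electronic energy above the reactant at its lowest located minimum at ωB97X-D/def2-SVP//B3LYP-D3(BJ)/def2-SVP in the gas phase. With it comes a reaction energy in electronic energy between the separate, relaxed molecules of the two sides at ωB97X-D/def2-SVP//B3LYP-D3(BJ)/def2-SVP in the gas phase that comes to -20.0 kcal/mol. Against the geometry's own level, going from B3LYP-D3(BJ)/def2-SVP to ωB97X-D/def2-SVP//B3LYP-D3(BJ)/def2-SVP, in electronic energy in the gas phase, raises the barrier, counted from the reactant at its lowest located minimum, by 6.3 kcal/mol.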